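`[H]/N=[C:1](\C[CH:7]=[O:2])[C:9](=O)[OH:5]`

A: Take the ring of six reacting atoms at the saddle point: C1, C9, O5, H5, O2 and C7. The step as drawn is `[H]/N=[C:1](\C[CH:7]=[O:2])[C:9](=O)[OH:5]>>[H]/N=[C:1]1\C[CH:7]1[OH:2].O=[C:9]=[O:5]`.

B: Read the structures for me. Which atom is which?

A: C1 is the imine carbon and bears the acid carbon C9. C7 is the aldehyde carbon, with O2 on it, and a methylene group links C7 to C1. H5 sits on O5 in the acid group.

B: And what changes?

A: C1-C7 forms and O2-H5 forms, while C9-C1 breaks and O5-H5 breaks. C9-O5 rises to a double bond and C7-O2 drops to a single bond. The acid group leaves as carbon dioxide, and C1, C7 and the methylene carbon between them close a three-membered ring that carries a hydroxyl group on C7.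

B: Where was the geometry found?

A: The saddle point and the minima on both sides were optimised at B3LYP-D3(BJ)/def2-SVP in the gas phase. The other two levels, B3LYP/def2-SVP and ωB97M-V/def2-TZVP, are single points on those geometries.

B: Then what is open? How high is this barrier at each level, and how far does the number differ from one level to the next?

A: Fix the convention for that. What follows is electronic energy at B3LYP-D3(BJ)/def2-SVP in the gas phase wherever nothing else is named, with each barrier counted from the minimum at the reactant end of the path.

B: Begin with the differences. What does the dispersion term do to the barrier?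

A: At B3LYP-D3(BJ)/def2-SVP, in electronic energy, the D3(BJ) dispersion term moves the barrier, counted from the minimum at the reactant end of the path, by 0.2 kcal/mol, which counts as about the same.

B: And the remaining single point?

A: Set against B3LYP-D3(BJ)/def2-SVP, ωB97M-V/def2-TZVP//B3LYP-D3(BJ)/def2-SVP raises the barrier, counted from the minimum at the reactant end of the path, by 4.1 kcal/mol, both in electronic energy in the gas phase.

B: Now the barriers themselves, in that order.

A: On the geometries optimised at B3LYP-D3(BJ)/def2-SVP, the saddle point's and those of the minima on both sides, the barrier in electronic energy above the minimum at the reactant end of the path in the gas phase comes to 68.2 kcal/mol at B3LYP-D3(BJ)/def2-SVP, 68.0 kcal/mol at B3LYP/def2-SVP and 72.3 kcal/mol at ωB97M-V/def2-TZVP.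

B: What about the energy between the two ends of the path?

A: The calculation has a reaction energy of 14.7 kcal/mol in electronic energy between the minima at the two ends of the path at B3LYP-D3(BJ)/def2-SVP in the gas phase. Next comes a reaction energy of 12.8 kcal/mol in electronic energy between the minima at the two ends of the path at B3LYP/def2-SVP//B3LYP-D3(BJ)/def2-SVP in the gas phase. Then comes a reaction energy of 13.3 kcal/mol in electronic energy between the minima at the two ends of the path at ωB97M-V/def2-TZVP//B3LYP-D3(BJ)/def2-SVP in the gas phase.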